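Both reactions start from the same dipole, `CC(C)/[CH:9]=[S+:6]/[O-:4]`, in which C9 carries an isopropyl group and is joined to S6, and S6 carries O4. In the 2-thienyl member its partner is the alkene `c1csc([CH:1]=[CH2:3])c1`; in the cyclopropyl member it is the alkene `C1CC1[CH:1]=[CH2:3]`. The 2-thienyl reaction as drawn is `CC(C)/[CH:9]=[S+:6]/[O-:4].c1csc([CH:1]=[CH2:3])c1>>CC(C)[C@H:9]1[S:6][O:4][C@@H:1](c2cccs2)[CH2:3]1`. In both members C9-C3 forms and O4-C1 forms, C3-C1 drops to a single bond, C9-S6 drops to a single bond, and a ring of five atoms closes through C9, S6, O4, C1 and C3. The group that varies sits on C1, an atom that gains a bond to O4, and C3 stands next to it. The transition state compared is endo in each member.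

From the structures, the forecaster reasoned that bonding at C3 would run ahead of bonding at C1. That should leave electron deficiency and radical-like character at C1. The forecaster argued that a substituent able to delocalize this character should lower the barrier. It expected the 2-thienyl ring to do this by conjugation, and it judged the donation from the bent bonds of the cyclopropyl ring to be weaker. The forecaster also argued that the thienyl ring would lower the alkene's empty orbital, and it expected no comparable effect from the cyclopropyl ring. The forecaster concluded that the 2-thienyl member would have the lower barrier, and it also guessed the size of the gap.

What follows is electronic energy at ωB97M-V/def2-TZVP on geometries from B3LYP-D3(BJ)/def2-SVP in the gas phase wherever nothing else is named, with each barrier counted from the separated molecules. On the order of the two barriers, the blind forecast that the 2-thienyl member would have the lower barrier holds: the barrier in electronic energy above the separated molecules at ωB97M-V/def2-TZVP//B3LYP-D3(BJ)/def2-SVP in the gas phase for the 2-thienyl member, 16.1 kcal/mol, is lower than that for the cyclopropyl member, 20.1 kcal/mol. The blind forecast of 2.5 kcal/mol for the gap by which the 2-thienyl member would lie below the other, both barriers taken in electronic energy above the separated molecules at ωB97M-V/def2-TZVP//B3LYP-D3(BJ)/def2-SVP in the gas phase, came out 1.5 kcal/mol too small, which counts as a hit. Across this one change on C1, the barrier in electronic energy above the separated molecules at ωB97M-V/def2-TZVP//B3LYP-D3(BJ)/def2-SVP in the gas phase of the 2-thienyl member lies 4.0 kcal/mol below that of the cyclopropyl member.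

By bond order is meant the Wiberg bond order in the IAO basis, by charge the IAO charge, at B3LYP-D3(BJ)/def2-SVP. The bond that ends on the varied carbon is O4-C1, and the question at each transition state is how it stands beside C9-C3. C9-C3 is further along than O4-C1 at the transition state of the 2-thienyl member, and at the transition state of the cyclopropyl member, O4-C1 is less advanced than C9-C3. On C1 itself, the atom that bears the varied group, the charge on C1 at the transition state of the cyclopropyl member, -0.05 e, is more positive than that at the transition state of the 2-thienyl member, -0.09 e. How evenly the two forming bonds change is a separate question: the synchronicity at the transition state of the cyclopropyl member, 0.76, is larger than that at the transition state of the 2-thienyl member, 0.57. For the remaining atoms and the progress of the bonds, the two members are about the same in the mean share of their change in bond order that the two forming bonds have made, the charge on C9, the charge on O4 and the charge on C3, all at the transition state. As to the position along the path, the transition state is early in both members. As for where the step ends, the reaction energy in electronic energy between the separate, relaxed molecules of the two sides at ωB97M-V/def2-TZVP//B3LYP-D3(BJ)/def2-SVP in the gas phase for the 2-thienyl member, -34.7 kcal/mol, is higher than that for the cyclopropyl member, -37.3 kcal/mol. A second pair of barriers stands beside the first: the barrier in electronic energy above the separated molecules at B3LYP-D3(BJ)/def2-SVP in the gas phase for the 2-thienyl member, 3.6 kcal/mol, is lower than that for the cyclopropyl member, 8.1 kcal/mol.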